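Both paths start from the same two molecules, the azide `COC(=O)[N:4]=[N+:3]=[N-:2]` and the alkyne `C[C:7]#[C:9]C1OCCO1`. In the azide the chain of three nitrogens runs from N4, which carries the ester group, through N3 to the terminal N2. In the alkyne the triple bond joins C7, which carries a methyl group, to C9, which carries a ring with two oxygen atoms. That ring has five atoms. Each path joins the two ends of the azide to the two carbons of the triple bond, and a new ring of five atoms closes.

The paths part at one choice: which end of the azide meets which carbon? Path 2 is drawn as `COC(=O)[N:4]=[N+:3]=[N-:2].C[C:7]#[C:9]C1OCCO1>>COC(=O)[n:4]1[n:3][n:2][c:7](C)[c:9]1C1OCCO1`. Here N4-C9 forms and N2-C7 forms. Its product, `COC(=O)[n:4]1[n:3][n:2][c:7](C)[c:9]1C1OCCO1`, has the ester-bearing nitrogen beside the carbon with the oxygen ring, and the methyl group on the carbon beside N2. Path 1 swaps the pairs: N4-C7 forms and N2-C9 forms. Its product, `COC(=O)[n:4]1[n:3][n:2][c:9](C2OCCO2)[c:7]1C`, has the ester-bearing nitrogen beside the carbon with the methyl group, and the oxygen ring on the carbon beside N2.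

Three things are open. How far have the new bonds come at each transition state, what barrier does each path have, and do the barriers tell the two paths apart? Throughout, the charges are IAO charges and the bond orders are of Wiberg's kind, in the IAO basis, at B3LYP-D3(BJ)/def2-SVP.

What separates the reacting atoms at the saddle point of path 2? The optimised structure has N4-C9 at 2.20 Å and N2-C7 at 2.14 Å at the transition state of path 2.

The same question goes to path 1, with its swapped pairs. Its saddle point shows N4-C7 at 2.29 Å and N2-C9 at 2.12 Å at the transition state of path 1.

How high is each barrier? The level is ωB97M-V/def2-TZVP//B3LYP-D3(BJ)/def2-SVP in the gas phase, the energies are given in electronic energy and a barrier is counted from the complex of the two partners, unless something else is named. For the two paths, the barrier in electronic energy above the complex of the two partners at ωB97M-V/def2-TZVP//B3LYP-D3(BJ)/def2-SVP in the gas phase on path 2, 26.3 kcal/mol, and that on path 1, 26.0 kcal/mol, are about the same.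

Do these two barriers separate the paths? In the calculation, the barrier in electronic energy above the complex of the two partners at ωB97M-V/def2-TZVP//B3LYP-D3(BJ)/def2-SVP in the gas phase of path 1 and that of path 2 lie 0.3 kcal/mol apart, which counts as about the same. Path 1 and path 2 lie too close to name a winner.

The two transition states themselves come next. Where on its path does each one stand? The transition state is early in both paths.

How do the two new bonds compare inside each transition state? N4-C9 at the transition state of path 2, 2.20 Å, is longer than N2-C7, 2.14 Å. In terms of progress, at the transition state of path 2, N2-C7 and N4-C9 are about equally far along. Turning to the other pairing, N4-C7 at the transition state of path 1, 2.29 Å, is longer than N2-C9, 2.12 Å.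

What charges do the two alkyne carbons carry at these saddle points? In both paths C9 is the carbon with the oxygen ring and C7 the carbon with the methyl group. On path 2 the calculation finds a charge of -0.06 e on C9 at the transition state of path 2 and a charge of -0.03 e on C7. On path 1 the same two carbons show a charge of 0.04 e on C7 at the transition state of path 1 and a charge of -0.12 e on C9. On the azide side, the two paths are about the same in the charge on N4 and the charge on N2, all at the transition state.

What do the two products come to at the other end of each path? They differ in where the methyl group and the oxygen ring stand on the new ring. Between them, the reaction energy in electronic energy between the minima at the two ends of the path at ωB97M-V/def2-TZVP//B3LYP-D3(BJ)/def2-SVP in the gas phase on path 2, -59.0 kcal/mol, is higher than that on path 1, -62.9 kcal/mol.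

The level used for the geometries comes last. There the calculation has a barrier on path 2 of 21.6 kcal/mol in electronic energy above the complex of the two partners at B3LYP-D3(BJ)/def2-SVP in the gas phase. Beside it stands a barrier on path 1 of 22.6 kcal/mol in electronic energy above the complex of the two partners at B3LYP-D3(BJ)/def2-SVP in the gas phase.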